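`O=c1o[cH:9][c:8](C(F)(F)F)[cH:1][cH:6]1.C[C:3]#[C:7]C(F)(F)F>>C[C:3]1=[C:7](C(F)(F)F)[C@@H:6]2C(=O)O[C@H:9]1[C:8](C(F)(F)F)=[CH:1]2`

`O=c1o[cH:9][c:8](C(F)(F)F)[cH:1][cH:6]1.CO[C:7]#[C:3]C>>CO[C:7]1=[C:3](C)[C@@H:9]2OC(=O)[C@H:6]1[CH:1]=[C:8]2C(F)(F)F`

The pair shown is made of two reactions of a single class: from left to right as drawn, a Diels-Alder reaction of a 2-pyrone with an alkyne each time.

On the left-hand side of both reactions stands one and the same pyrone, a six-membered ring of five carbons and one oxygen. Its carbonyl carbon is bonded to the ring oxygen and to C6, the ring oxygen is also bonded to C9, and C8 carries a trifluoromethyl group. Beside the pyrone stands an alkyne with a methyl group on C3. In the trifluoromethyl member C7 carries a trifluoromethyl group; in the methoxy member C7 carries a methoxy group, bonded through its oxygen. The right-hand side of each reaction is a single bicyclic molecule. Two bonds form, C6-C7 and C9-C3, and no bond breaks. C6 and C9 become bridgeheads, joined by three bridges of two atoms each: C7 and C3, C1 and C8, and the carbonyl carbon with the ring oxygen. C6-C1 and C8-C9 each drop to a single bond, C1-C8 rises to a double bond, and the triple bond C7-C3 drops to a double bond. The one group changed from member to member is the group on C7, an atom whose bonds change. On the left-hand side C7 is an alkyne carbon; on the right-hand side it is a ring carbon, double-bonded to C3 and singly bonded to the bridgehead C6.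

Reactants and products keep their gas-phase structures, and the solvent model is applied to these in a single-point calculation; the level B3LYP-D3(BJ)/def2-SVP and electronic energy are common to the four reaction energies; lower means further towards the negative; at 1.0 kcal/mol or less apart, two reaction energies are too close to call; one definition serves both members: right-hand side less left-hand side, taken between the separate, relaxed molecules of the two sides.

The trifluoromethyl member's reaction energy in the gas phase amounts to -41.0 kcal/mol, the methoxy member's to -44.5 kcal/mol; the difference comes to 3.5 kcal/mol, and the lower value belongs to the methoxy member.

In a conductor-like polarizable continuum model of toluene the trifluoromethyl member shows a reaction energy of -40.4 kcal/mol, the methoxy member one of -43.9 kcal/mol: a difference of 3.5 kcal/mol, and the methoxy member lies lower.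

The difference, the methoxy member's reaction energy less the trifluoromethyl member's, is what a formal exchange would cost or give: the methoxy member's reaction forwards together with the trifluoromethyl member's backwards.

From the gas phase to the conductor-like model of toluene, +0.6 kcal/mol is the shift of the trifluoromethyl member's reaction energy and +0.6 kcal/mol that of the methoxy member's: the difference stays at -3.5 kcal/mol, the same to the tenth.

Within the class (533 counted pairs from 315 reactions), a reaction energy shifts by 1.1 kcal/mol in the median, a difference by 0.3 kcal/mol (sizes only); eight in ten differences change by 0.5 kcal/mol at most; 414 pairs can be ranked in the gas phase, and in the conductor-like model of toluene the ranking is unchanged in 395, reversed in none and lost, as too close, in 19; that count includes this pair.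

For a pair of the class that was not counted, no correction is applied: the difference in the gas phase is taken over in the conductor-like model of toluene, and eight times out of ten that misses by 0.5 kcal/mol or less; the lower member stays the lower in 395 of 414 pairs that can be ranked; the 0.3 kcal/mol of a difference compares with 1.1 kcal/mol for a reaction energy on its own: at least double; what is measured is the change of medium, not the error of the continuum model.

In this pair the difference is the same to the tenth at both settings, within the rule's 0.5 kcal/mol; the ranking is the same both times: the methoxy member lies lower in the gas phase and in the conductor-like model of toluene.

How often such an estimate holds was counted on some computed cases of the class; for further cases it may hold less often.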